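If both paths make the same two bonds and end in the same drawn ring, what is left to tell the endo path from the exo path? To answer that, the sceptic begins with the atoms themselves, in the reaction as drawn: `[CH2:4]=[CH:8][CH:2]=[CH2:7].Fc1ccc(C[CH:3]=[O:1])cc1>>Fc1ccc(C[C@H:3]2[CH2:4][CH:8]=[CH:2][CH2:7][O:1]2)cc1`.

What does each partner bring? The diene `[CH2:4]=[CH:8][CH:2]=[CH2:7]` is a chain of four carbons, C4, C8, C2 and C7, with double bonds drawn at C4-C8 and C2-C7. The aldehyde `Fc1ccc(C[CH:3]=[O:1])cc1` brings the carbon-oxygen double bond C3-O1. C3 also carries a methylene group, and that methylene leads to a benzene ring with a fluorine at the opposite ring position.

Which atoms have to meet? The drawing pairs the ends of the diene with the two atoms of the carbonyl group. Two bonds must form: C4-C3 and C7-O1. The product `Fc1ccc(C[C@H:3]2[CH2:4][CH:8]=[CH:2][CH2:7][O:1]2)cc1` then holds a ring of six atoms, running O1, C3, C4, C8, C2, C7 and back to O1.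

The remaining bonds of the ring have to be followed too. C8-C2 rises to a double bond. C4-C8 drops to a single bond. C2-C7 drops to a single bond. C3-O1 drops to a single bond. C4 ends up as a methylene between C3 and C8, and C7 as a methylene between C2 and O1. C3 keeps its hydrogen and its side chain, and it becomes the stereocentre of the ring.

Where, then, is the fork? The list of bonds is one list for both paths, and the drawn product is one structure. The paths go by name alone, endo and exo, and on each of them the reacting atoms form a ring of six atoms at the transition state. That leaves four things to establish. Where on the path does each saddle point stand? How long are C4-C3 and C7-O1 on each path, and how is charge placed on the atoms at their ends? How high is each barrier? Is any gap between the barriers large enough to separate the two names?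

Position and charge mean little until their yardstick is fixed, and here bond orders are Wiberg bond orders in the IAO basis and charges are IAO charges, at B3LYP-D3(BJ)/def2-SVP. For the position along each path, the calculation finds that the transition state is central in both paths.

The geometry of the new bonds comes next, along with the charges on the four atoms that carry them. In the optimised structures, the two paths are about the same in the C4-C3 distance, the C7-O1 distance, the charge on C4, the charge on C7, the charge on C3 and the charge on O1, all at the transition state.

Heights are the next thing to pin down, and they need a convention. The level is ωB97M-V/def2-TZVP//B3LYP-D3(BJ)/def2-SVP in the gas phase, the energies are given in electronic energy and a barrier is counted from the separated molecules, unless something else is named.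

Each path now has to show its barrier, and the computed result is that the barrier in electronic energy above the separated molecules at ωB97M-V/def2-TZVP//B3LYP-D3(BJ)/def2-SVP in the gas phase on the endo path, 24.4 kcal/mol, and that on the exo path, 25.0 kcal/mol, are about the same.

How wide is the gap between those two? In the calculation, the barrier in electronic energy above the separated molecules at ωB97M-V/def2-TZVP//B3LYP-D3(BJ)/def2-SVP in the gas phase of the exo path and that of the endo path lie 0.6 kcal/mol apart, which counts as about the same.

That brings the sceptic to the fork itself, where the endo path and the exo path lie too close to name a winner.

The other end of each path still has to be checked, the ring as each path delivers it. There, the reaction energy in electronic energy between the separate, relaxed molecules of the two sides at ωB97M-V/def2-TZVP//B3LYP-D3(BJ)/def2-SVP in the gas phase on the endo path, -28.5 kcal/mol, and that on the exo path, -28.2 kcal/mol, are about the same.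

One last check remains: what do the two barriers look like at the level that supplied the geometries? The calculation has those as well, and the barrier in electronic energy above the separated molecules at B3LYP-D3(BJ)/def2-SVP in the gas phase on the endo path, 17.7 kcal/mol, and that on the exo path, 18.7 kcal/mol, are about the same.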